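`CC[C:2]1=[CH:4][CH2:3][C:9](=O)[O:1][C@@H:6]1c1ccccc1>>CC/[C:2]([CH:4]=[CH2:3])=[CH:6]/c1ccccc1.O=[C:9]=[O:1]`

`O=[C:9]1[CH2:3][CH:4]=[C:2](Cl)[C@H:6](c2ccccc2)[O:1]1>>O=[C:9]=[O:1].Cl/[C:2]([CH:4]=[CH2:3])=[CH:6]/c1ccccc1`

Each of the two reactions drawn here, read from left to right, is a retro-hetero-Diels-Alder loss of carbon dioxide from a 3,6-dihydro-2-pyranone to a diene.

Start with what the ethyl member and the chloro member share. Each starting material is a six-membered ring of five carbons and one oxygen: a cyclic ester with a phenyl group on the carbon next to the ring oxygen. Walk round the ring from O1. C9 is the carbonyl carbon, C3 is a plain methylene, C4 carries one hydrogen and is double-bonded to C2, and C6 carries the phenyl group and one hydrogen and closes the ring back to O1.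

Two bonds break in each reaction, C3-C9 and C6-O1, and none forms between atoms that were apart. Around the ring, C3-C4 rises to a double bond, C2-C6 rises to a double bond, C4-C2 drops to a single bond and O1-C9 rises to a double bond.

The one group that is changed stands on C2: an ethyl group in the ethyl member, a chlorine atom in the chloro member. C2 is at neither end of a breaking bond. It stands next to C6, which loses its bond to O1, and it shares in both C4-C2 and C2-C6.

Each reaction gives carbon dioxide, made up of C9, O1 and the carbonyl oxygen, and an open-chain diene. That diene runs from a methylene end at C3 through C4 to C2, which keeps its ethyl group or chlorine atom, and on to C6, which keeps the phenyl group.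

The energies at both levels rest on the geometries optimised at B3LYP-D3(BJ)/def2-SVP; for either member a barrier is the height above the reactant at its lowest located minimum; the barriers are given in electronic energy, in the gas phase; which barrier is the lower is said only for gaps over 1.0 kcal/mol.

At B3LYP/def2-SVP the barrier is 39.7 kcal/mol for the ethyl member and 40.3 kcal/mol for the chloro member; with 0.6 kcal/mol between the two, the barriers are too close to call.

The ethyl member's barrier stands at 38.6 kcal/mol and the chloro member's at 39.9 kcal/mol at B3LYP-D3(BJ)/def2-SVP; the gap is 1.3 kcal/mol, and the lower barrier is the ethyl member's.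

The change from B3LYP/def2-SVP to B3LYP-D3(BJ)/def2-SVP moves the ethyl member's barrier by -1.1 kcal/mol and the chloro member's by -0.4 kcal/mol: the gap (the chloro member's barrier less the ethyl member's) goes from +0.6 kcal/mol to +1.3 kcal/mol and so moves by 0.7 kcal/mol.

For the 387 pairs counted in this class, which 306 reactions make up, a gap moves by 0.4 kcal/mol in the median where a barrier moves by 0.9 kcal/mol (sizes alone), and by 1.0 kcal/mol or less in eight pairs of ten; among the 253 pairs with a called gap at B3LYP/def2-SVP the order is the same at B3LYP-D3(BJ)/def2-SVP for 236, the other way round for none and too close to call for 17; this pair is among those counted.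

Where a further pair of the class comes in, the estimate of the gap at B3LYP-D3(BJ)/def2-SVP is the gap at B3LYP/def2-SVP, to within 1.0 kcal/mol in eight cases of ten; a single barrier is another matter: its median move, 0.9 kcal/mol, is at least twice the gap's, 0.4 kcal/mol; these numbers leave aside how near either level comes to the truth.

Here the gap moves by 0.7 kcal/mol, which is within the allowance of 1.0 kcal/mol; too close to call at B3LYP/def2-SVP, the pair's order is called at B3LYP-D3(BJ)/def2-SVP: the ethyl member has the lower barrier.

How often such an estimate holds was counted on some computed cases of the class; for further cases it may hold less often.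

On the same geometries the more reliable ωB97M-V/def2-TZVP gives barriers of 46.7 kcal/mol for the ethyl member and 47.5 kcal/mol for the chloro member.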